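Which bonds have to be made and broken in `C[Si:9](C)(C)[N:7](c1ccc(F)cc1)[CH:6]=[O:3]>>C[Si:9](C)(C)[O:3]/[CH:6]=[N:7]/c1ccc(F)cc1`? Si9-O3 has to form and Si9-N7 has to break. The step drawn here, read from left to right, is a 1,3-shift of a silyl group from nitrogen to oxygen.

What stands at these atoms in the reactant? The reactant is a formamide. Its nitrogen, N7, carries three substituents and no hydrogen: the trimethylsilyl group through Si9, a para-fluorophenyl group, and the formyl carbon C6. C6 bears one hydrogen and is double-bonded to the carbonyl oxygen, O3. Si9 bears three methyl groups, and N7 is its fourth neighbour. O3 has C6 as its sole neighbour.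

Which atoms make up the reacting set? There are four: Si9, N7, C6 and O3. N7, C6 and O3 form a chain of three atoms with C6 in the middle, and Si9 starts on the nitrogen end of that chain and finishes on the oxygen end.

What becomes of the two bonds inside the chain? N7-C6, a single bond as drawn in the reactant, rises to a double bond. C6-O3 drops to a single bond. C6 keeps both of its neighbours in the chain, and it keeps its hydrogen.

What is new in the product? It is a silyl imidate, with the new Si9-O3 bond and a double bond between C6 and N7, drawn as the E isomer. O3 now bears Si9 and C6, and N7 bears C6 and the para-fluorophenyl group. Both sides are drawn as neutral molecules.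

Gas phase, electronic energies, barriers from the reactant at its lowest located minimum; the geometries come from B3LYP-D3(BJ)/def2-SVP. 19.8 kcal/mol at M06-2X/def2-TZVP, 18.8 kcal/mol at ωB97M-V/def2-TZVP: this step's barrier moves by -1.0 kcal/mol between the two. Eight of ten of the 77 steps of its class computed alike show a move between -1.7 kcal/mol and -0.8 kcal/mol, with a median of -1.3 kcal/mol: this step lies inside that span. In eight of ten or more of these steps the class's median, added to the barrier at M06-2X/def2-TZVP, gave the barrier at ωB97M-V/def2-TZVP to within 0.5 kcal/mol: on a next step of the class computed alike allow for that much. Held against this step: the sum, 18.5 kcal/mol, lies 0.3 kcal/mol from the barrier at ωB97M-V/def2-TZVP, 18.8 kcal/mol: inside the allowance.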